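Question: in which of its two orientations does the dipole `C/N=[N+](\C)[N-]C(=O)N(C)C` add across the triple bond of `C#CC(F)(F)F` with the lower barrier, and what do the two transition states look like?

Answer: start with the groups on the reacting atoms. In the labelled dipole `CN(C)C(=O)[N-:3]/[N+:8](C)=[N:2]/C` a chain of three nitrogens runs from N3 through N8 to N2. N3 bears the formal negative charge and the dimethylcarbamoyl group. N8 bears the formal positive charge and a methyl group, and N2 bears a methyl group. In the labelled alkyne `FC(F)(F)[C:9]#[CH:7]` C9 carries the trifluoromethyl group and C7 carries a hydrogen. Each end of the chain can bond to either alkyne carbon, and this gives the fork.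

Path 1, `CN(C)C(=O)[N-:3]/[N+:8](C)=[N:2]/C.FC(F)(F)[C:9]#[CH:7]>>CN(C)C(=O)[N:3]1[N:8](C)[N:2](C)[CH:7]=[C:9]1C(F)(F)F`, joins N2 to C7 and N3 to C9 and gives `CN(C)C(=O)N1C(C(F)(F)F)=CN(C)N1C`. Path 2, `CN(C)C(=O)[N-:3]/[N+:8](C)=[N:2]/C.FC(F)(F)[C:9]#[CH:7]>>CN(C)C(=O)[N:3]1[N:8](C)[N:2](C)[C:9](C(F)(F)F)=[CH:7]1`, joins N2 to C9 and N3 to C7 and gives `CN(C)C(=O)[N:3]1[CH:7]=[C:9](C(F)(F)F)[N:2](C)[N:8]1C`. Two bonds form on each path. On each path N2-N8 drops to a single bond and the triple bond between C7 and C9 drops to a double bond, in the same step. Both products hold a five-membered ring made of the three nitrogens and the two former alkyne carbons. The paths differ only in which nitrogen meets which carbon.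

The forecaster reasoned that the trifluoromethyl group would pull electron density out of the triple bond. It reasoned that C7 would be the position best able to accept a nucleophile. The forecaster argued that N3 should be the better donor end of the dipole and should pair with C7. That pairing would be path 2. The forecaster argued that path 1 would press C9 against the substituted N3 and that path 2 would set C9 beside the small methyl group on N2. The forecaster thought that both arguments would point the same way and that charge drawn into the carbonyl would narrow the electronic bias. The forecaster expected that path 2 would have the lower barrier, and it guessed a size for the gap.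

Throughout, barriers are counted from the separated molecules; unless something else is named they are given in electronic energy, in the gas phase, at ωB97M-V/def2-TZVP//B3LYP-D3(BJ)/def2-SVP. The blind forecast that path 2 would have the lower barrier holds: the barrier in electronic energy above the separated molecules at ωB97M-V/def2-TZVP//B3LYP-D3(BJ)/def2-SVP in the gas phase on path 2, 9.3 kcal/mol, is lower than that on path 1, 11.6 kcal/mol. As to the size of the gap, the blind forecast of 2.0 kcal/mol for the gap by which path 2 would lie below the other, both barriers taken in electronic energy above the separated molecules at ωB97M-V/def2-TZVP//B3LYP-D3(BJ)/def2-SVP in the gas phase, came out 0.3 kcal/mol too small, which counts as a hit. Path 2 is favoured over path 1, of the paths computed, and the barrier in electronic energy above the separated molecules at ωB97M-V/def2-TZVP//B3LYP-D3(BJ)/def2-SVP in the gas phase of path 1 lies 2.3 kcal/mol above that of path 2.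

How far has each new bond come at its transition state? On either path the reacting atoms there form a ring of five atoms. By bond order is meant the Wiberg bond order in the IAO basis, by charge the IAO charge, at B3LYP-D3(BJ)/def2-SVP. In the calculation, the transition state is early in both paths. On path 1, N2-C7 has covered 35% of the way to its product bond order at the transition state of path 1, and N3-C9 has covered 23% of the way to its product bond order. On path 2, N2-C9 has covered 27% of the way to its product bond order at the transition state of path 2, and N3-C7 has covered 34% of the way to its product bond order.

Next come the charges. For the two end atoms of the dipole, the two paths are about the same in the charge on N2 and the charge on N3, all at the transition state. On path 1 the alkyne carbons carry -0.13 e on C7 at the transition state of path 1 and -0.13 e on C9. On path 2 they carry -0.14 e on C9 at the transition state of path 2 and -0.13 e on C7.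

Two questions remain: the products, and the method used for the geometries. For the products, the reaction energy in electronic energy between the separate, relaxed molecules of the two sides at ωB97M-V/def2-TZVP//B3LYP-D3(BJ)/def2-SVP in the gas phase on path 1, -60.6 kcal/mol, is higher than that on path 2, -64.4 kcal/mol. With the method of the geometries, path 1 has a barrier on path 1 of 4.4 kcal/mol in electronic energy above the separated molecules at B3LYP-D3(BJ)/def2-SVP in the gas phase. With that method, path 2 has a barrier on path 2 of 3.4 kcal/mol in electronic energy above the separated molecules at B3LYP-D3(BJ)/def2-SVP in the gas phase.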